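Notes to self. Start at the reactant end of the path, with every bond still as drawn on the left: `[N-:4]=[N+:9]=[O:5].C[C:3](C)=[CH:2]C1CCCC1>>C[C:3]1(C)[O:5][N:9]=[N:4][C@H:2]1C1CCCC1`.

The step drawn here, read from left to right, is a 1,3-dipolar cycloaddition of nitrous oxide to an alkene.

Left side first. The triatomic molecule is a chain of N4, N9 and O5, with N9 in the middle. N9 carries the formal plus charge and N4 the formal minus charge, and O5 is double-bonded to N9. In the alkene, C3 and C2 are joined by a double bond. C3 carries two methyl groups. C2 carries one hydrogen and a cyclopentyl ring.

Now the right side. Two bonds form, O5-C3 and N4-C2. The drawing fixes which end of the chain goes where: O5 goes to C3, the carbon with the two methyl groups, and N4 goes to C2, the carbon with the cyclopentyl ring. The chain and the two alkene carbons close a five-membered ring, so the ring reads C3, O5, N9, N4, C2. C3-C2 drops to a single bond, and O5-N9 drops to a single bond too. Neither N4 nor N9 carries a formal charge on the right. C3 has four neighbours there: two methyl carbons, O5 and C2. C2 has N4, C3, a ring carbon and its hydrogen, and it is drawn as a stereocentre.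

Conventions for these notes: here the level is B3LYP-D3(BJ)/def2-SVP in the gas phase, energies are told in electronic energy and a barrier is measured from the complex of the two partners, save where something else is named. For the bonds, the bond orders are of Wiberg's kind, in the IAO basis. The path runs in one stage.

Two distances to watch from here on: O5 to C3 and N4 to C2. Once 5% of the stretch of the path in which the bonds change lies behind, the electronic energy at B3LYP-D3(BJ)/def2-SVP in the gas phase has come to 17.1 kcal/mol above the complex of the two partners; O5-C3 measures 2.47 Å (bond order 0.05), N4-C2 measures 2.41 Å (0.08).

Where does the transition state lie? 42% of the stretch of the path in which the bonds change lies before the transition state.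

How high is that saddle point? The calculation gives a 26.9 kcal/mol barrier above the complex of the two partners, in electronic energy at B3LYP-D3(BJ)/def2-SVP in the gas phase. Beside it, the computed figure at the second level of theory is a 31.2 kcal/mol barrier above the complex of the two partners, in electronic energy at ωB97M-V/def2-TZVP//B3LYP-D3(BJ)/def2-SVP in the gas phase.

How far have the forming bonds come there, counted in bond order? The two forming bonds have made 38% of their change in bond order at the transition state, on average: by that measure (under 40% early, over 60% late) it is early; where it lies on the way, in per cent of the stretch, is another measure.

Same two pairs again, O5 with C3 and N4 with C2. Once 51% of the stretch of the path in which the bonds change lies behind, the electronic energy at B3LYP-D3(BJ)/def2-SVP in the gas phase has come to 26.0 kcal/mol above the complex of the two partners; O5-C3 measures 2.06 Å (bond order 0.37), N4-C2 measures 1.94 Å (0.55).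

At 51% of that stretch the path is not yet at its end: the energy there lies 31.3 kcal/mol above the minimum at the product end of the path. For the step as drawn, the calculation finds a reaction energy of -5.3 kcal/mol between the minima at the two ends of the path, in electronic energy at B3LYP-D3(BJ)/def2-SVP in the gas phase.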